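Starting from what sits on the reacting atoms in `Fc1cccc([C:7](c2cccc(F)c2)=[O+:5][O-:9])c1.[OH2:4]>>Fc1cccc([C:7](c2cccc(F)c2)([O:5][OH:9])[OH:4])c1`: C7 carries two benzene rings, each with one fluorine meta to the point of attachment, and a double bond to O5. O5 has a formal plus charge and is bonded to O9, which has a formal minus charge. The other molecule is plain water, with O4 bonded to H4 and to one more hydrogen.

As drawn, from left to right, this step is an addition of the O-H bond of a single water or alcohol molecule across a carbonyl oxide, computed in the gas phase.

Names for later: partner A is `[O-:9][O+:5]=[C:7](c1cccc(F)c1)c1cccc(F)c1`, which bears O5, C7 and O9, and partner B is `[OH2:4]`, which bears H4 and O4.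

In the product, C7 holds both O4 and O5, and the former H4 sits on O9. Reading that off the drawing, C7-O4 forms, O9-H4 forms and O4-H4 breaks. C7-O5 drops to a single bond. Three things are open. How long are these bonds at the saddle point? How far has each come there? Which partner gives electrons?

Lengths first: the optimised saddle point has 2.03 Å for C7-O4 and 1.36 Å for O9-H4 and 1.12 Å for O4-H4 at the transition state. For the two bonds at H4, along the path O9-H4 and O4-H4 change together. Which bonds do the stretching in the motion across the saddle? The structure has a single imaginary frequency of 676i cm-1. In that mode, O9-H4 makes up 60% of the stretching of the three forming and breaking bonds in the imaginary mode, and O4-H4 makes up 33% of the stretching of the three forming and breaking bonds in the imaginary mode.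

Now progress, and a note on terms: by bond order is meant the Wiberg bond order in the IAO basis, by charge the IAO charge, at B3LYP-D3(BJ)/def2-SVP. For the two new bonds, the bond order of C7-O4 at the transition state, 0.33, and that of O9-H4, 0.34, are about the same. Is either bond at H4 ahead of the other? O9-H4 and O4-H4 are about equally far along at the transition state. Across the whole set, the three forming and breaking bonds have made 33% of their change in bond order on average at the transition state, and the saddle point is early.

Next, the electrons. Partner B has given up 0.03 e of charge at the transition state, and partner A has taken up 0.03 e of charge at the transition state. Where does that show up on the atoms? O4 carries -0.71 e on O4 at the reactant end of the path and -0.63 e on O4 at the transition state. The orbitals of the two partners give a second view: the gap from the HOMO of partner A to the LUMO of partner B at B3LYP-D3(BJ)/def2-SVP, 7.4 eV, is larger than the gap from the HOMO of partner B to the LUMO of partner A at B3LYP-D3(BJ)/def2-SVP, 5.0 eV.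

How high is the saddle, then? Convention for everything below: unless something else is named, barriers are counted from the separated molecules and given in electronic energy, in the gas phase, at ωB97M-V/def2-TZVP//B3LYP-D3(BJ)/def2-SVP. The calculation arrives at an 8.4 kcal/mol barrier above the complex of the two partners, in electronic energy at ωB97M-V/def2-TZVP//B3LYP-D3(BJ)/def2-SVP in the gas phase. The other way of counting gives a -2.8 kcal/mol barrier above the separated molecules, in electronic energy at ωB97M-V/def2-TZVP//B3LYP-D3(BJ)/def2-SVP in the gas phase.

Counted from the separated molecules this barrier is negative: the two first bind to a complex 11.2 kcal/mol below them, and the saddle point still lies below where they started.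

Last open point for these notes: where does the step end? For the two sides of the drawing, the computed figure is a reaction energy of -43.8 kcal/mol between the separate, relaxed molecules of the two sides, in electronic energy at ωB97M-V/def2-TZVP//B3LYP-D3(BJ)/def2-SVP in the gas phase.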